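I start with the reactant as drawn, `C[CH:3](C)[C:5](=O)[C:8](C)(C)[CH:4]=O`. C3 carries two methyl groups and one hydrogen. Its neighbour is C5, the ketone carbon, with its oxygen. The other neighbour of C5 is C8, a quaternary carbon with two methyl groups of its own. The fourth bond of C8 goes to C4, the aldehyde carbon, which carries the aldehyde oxygen and one hydrogen. So C8 alone stands between the two carbonyl groups. Good. Now the whole step: `C[CH:3](C)[C:5](=O)[C:8](C)(C)[CH:4]=O>>C[C:8](C)=[C:5]=O.C[CH:3](C)[CH:4]=O`.

I read off the bonds, one at a time. C3-C4 forms. C8-C4 breaks. C3-C5 breaks. C8-C5 rises to a double bond. That leaves two molecules. C8 and C5 end up in the ketene `C[C:8](C)=[C:5]=O`, with the two methyl groups on C8. C3 and C4 end up in the aldehyde `C[CH:3](C)[CH:4]=O`, and C3 keeps its two methyl groups there. At the transition state the reacting atoms C3, C5, C8 and C4 form a ring of four atoms. I note that and move on.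

What should such a step cost? The forecaster reasoned that an alkyl group shifting across such a ring with no lone pair to guide it would be among the hardest moves of a neutral molecule. It expected a very high barrier.

And the sequence? The forecaster reasoned that the motion of C3 would be the heart of the step. It expected C3-C5 to change earlier than C8-C4. It thought C8-C4 would stay intact until C3 had largely moved across. It pictured a path in two stages. The forecaster expected a strongly uphill reaction, and it judged that the transition state would be central.

Now I walk the path from the reactant end. What follows is electronic energy at B3LYP-D3(BJ)/def2-SVP in the gas phase wherever nothing else is named, with each barrier counted from the minimum at the reactant end of the path. The bond orders are of Wiberg's kind, in the IAO basis.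

Where do the three bonds stand when the stretch opens? I take C3-C4, C8-C4 and C3-C5 in turn. 1% into the stretch of the path in which the bonds change, the electronic energy at B3LYP-D3(BJ)/def2-SVP in the gas phase stands at 27.7 kcal/mol above the minimum at the reactant end of the path; C3-C4 is 2.44 Å long (bond order 0.03), C8-C4 is 1.53 Å long (0.93), C3-C5 is 1.73 Å long (0.86).

The next question is the summit. Where on the stretch does it lie? The transition state comes at 53% of the stretch of the path in which the bonds change. What stands there, bond against bond? At the transition state, C3-C4 is further along than C8-C4. At the transition state, C8-C4 is less advanced than C3-C5. The blind forecast that the transition state would be central holds: judged by how far the bond changes have come, the transition state is central.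

How high is the summit? Two energies belong here. The climb comes out as a barrier in electronic energy above the minimum at the reactant end of the path at B3LYP-D3(BJ)/def2-SVP in the gas phase that comes to 83.5 kcal/mol. Right beside it stands a barrier in electronic energy above the minimum at the reactant end of the path at ωB97M-V/def2-TZVP//B3LYP-D3(BJ)/def2-SVP in the gas phase that comes to 86.3 kcal/mol. On the height of the summit, the blind forecast of 58.0 kcal/mol for the barrier in electronic energy above the minimum at the reactant end of the path at B3LYP-D3(BJ)/def2-SVP in the gas phase came out 25.5 kcal/mol too low.

Now the timing. Do the bonds change together or one after the other? I take them singly, by the point where each reaches the middle of its change. C3-C5 reaches half of its change at 35% of the stretch of the path in which the bonds change. C3-C4 reaches half of its change at 50% of that stretch. C8-C4 reaches half of its change at 68% of that stretch. I compare one pair directly. Along the path C8-C4 lags behind C3-C4. For the sequence, the blind forecast that C3-C5 would change before C8-C4 along the path holds: along the path C8-C4 lags behind C3-C5. Then the shape of the path: the forecast that the path would run in two stages does not hold: the path has a single stage.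

Next comes the far side of the summit. I want the same three bonds once more, at the final point of the stretch. 99% into the stretch of the path in which the bonds change, the electronic energy at B3LYP-D3(BJ)/def2-SVP in the gas phase stands at 44.0 kcal/mol above the minimum at the reactant end of the path; C3-C4 is 1.56 Å long (bond order 0.96), C8-C4 is 2.29 Å long (0.13), C3-C5 is 2.85 Å long (0.00).

The point at 99% of that stretch is not the path's end: its energy stands 21.7 kcal/mol above the minimum at the product end of the path. The step has a reaction energy in electronic energy between the minima at the two ends of the path at B3LYP-D3(BJ)/def2-SVP in the gas phase that comes to 22.3 kcal/mol.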